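Groups at the reacting atoms, straight off the drawing: `CO[B:3](OC)[CH2:2]/[CH:8]=[CH:4]/Cl.C[CH:6]=[O:9]>>CO[B:3](OC)[O:9][C@@H:6](C)[C@H:4](Cl)[CH:8]=[CH2:2]`. The step drawn here, read from left to right, is an allylboration of an aldehyde. In the boron compound, B3 carries two methoxy groups and the methylene carbon C2. C2 is bonded to C8, and C8 is double-bonded to C4, which bears a chlorine and a hydrogen. The other molecule is acetaldehyde: C6 carries a methyl group and a hydrogen and is double-bonded to O9. C4-C6 forms, joining the chlorine-bearing alkene carbon to the carbonyl carbon. B3-O9 forms, and C2-B3 breaks. C8-C2 rises to a double bond, while C4-C8 and O9-C6 each drop to a single bond. In the product, C4 is a stereocentre holding chlorine, hydrogen, C6 and a vinyl group made of C8 and C2. C6 is a stereocentre too, holding methyl, hydrogen, C4 and O9. B3 now carries three oxygens: O9 and those of the two methoxy groups. At the saddle point the reacting atoms form a ring of six atoms, in a boat shape. Each barrier stands above the separated molecules; one level serves throughout, B3LYP-D3(BJ)/def2-SVP, and the energies are electronic; no structure was relaxed in a solvent model: each such model acts on the gas-phase geometries as they are. This step's barrier stands at 7.6 kcal/mol in the gas phase and at 8.7 kcal/mol in a conductor-like polarizable continuum model of toluene; that makes a shift of +1.1 kcal/mol. Among the steps counted for the class, 56 in all, the median of the shifts is +0.7 kcal/mol, and +0.4 kcal/mol to +1.3 kcal/mol is the span of eight in ten; this step belongs to those counted and lies within that span. For a further step that belongs to this class, its barrier in the gas phase plus 0.7 kcal/mol stands for the one in the conductor-like model of toluene; the margin on that is 0.6 kcal/mol, the farthest that the span runs from its median; what the margin covers is the shift's spread among the counted steps, not a model's error; more than half of the median shift is margin here (0.6 kcal/mol of 0.7 kcal/mol): the direction carries to a further step, the size much less so. This step's barrier by the rule is 7.6 kcal/mol plus 0.7 kcal/mol, which is 8.3 kcal/mol; the calculation in the conductor-like model of toluene gives 8.7 kcal/mol; the gap, 0.4 kcal/mol, lies inside the margin; had nothing been added, 1.1 kcal/mol would lie between the two. This step's gas-phase barrier is better taken from ωB97M-V/def2-TZVP, which on the same geometries gives 14.6 kcal/mol.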